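Start with what you can read off the drawing, the groups on and next to the reacting atoms: `CS[C:8]([O:1][CH2:7][C:5](OC(F)(F)F)=[CH2:4])=[S:6]>>CS[C:8](=[O:1])[S:6][CH2:4][C:5](OC(F)(F)F)=[CH2:7]`. As drawn, from left to right, this step is a [3,3] rearrangement of an O-allylic thiono compound to the S-allylic thiolo compound, drawn as one step. What does C8 carry in the reactant? You see three partners: a methylthio group, S6 as a thione sulfur on a double bond, and O1 on a single bond. O1 is joined to the methylene carbon C7. C7 is joined to C5, which bears a trifluoromethoxy group and a double bond to the methylene end C4. Which bonds change on the way to the product? S6-C4 forms and O1-C7 breaks. C8-O1 rises to a double bond, and S6-C8 drops to a single bond. At the other end of the chain, C7-C5 rises to a double bond, and C5-C4 drops to a single bond. In the product, S6 stands between C8 and C4, and C7 is the methylene end. And the shape at the saddle point? The reacting atoms form a ring of six atoms, a chair. The barriers told here are electronic energies, all at B3LYP-D3(BJ)/def2-SVP; every barrier is taken from the reactant at its lowest located minimum; the geometries are those optimised in the gas phase, and a solvent model enters by single-point energies on them. This step's barrier stands at 26.9 kcal/mol in the gas phase and at 25.1 kcal/mol in a conductor-like polarizable continuum model of acetonitrile; that makes a shift of -1.8 kcal/mol. Across the 367 steps counted in this class, the shifts centre on a median of -1.6 kcal/mol, with eight of ten inside -2.5 kcal/mol to -0.5 kcal/mol; this step is one of the counted; it lies within that span. Where a further step of this class comes in, the estimate of the barrier in the conductor-like model of acetonitrile is the value in the gas phase less 1.6 kcal/mol; that estimate has a margin of 1.1 kcal/mol, the farthest that the span runs from its median; such a margin leaves the continuum model's own error aside; with 1.1 kcal/mol of margin on 1.6 kcal/mol, eight cases of ten share the sign of the shift, while its size runs from -2.5 kcal/mol to -0.5 kcal/mol. Taking this step as the case, 26.9 kcal/mol less 1.6 kcal/mol is 25.3 kcal/mol; the barrier computed in the conductor-like model of acetonitrile is 25.1 kcal/mol, so that 0.2 kcal/mol lies between the two, inside the margin; without the 1.6 kcal/mol of the rule the gap is 1.8 kcal/mol.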